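`F[C:5]1=[CH:1][CH2:11][CH:8]=[CH:7][CH2:3]1>>F[c:5]1[cH:1][cH:11][cH:8][cH:7][cH:3]1.[H][H]`

`N#Cc1ccc([C:5]2=[CH:1][CH2:11][CH:8]=[CH:7][CH2:3]2)cc1>>N#Cc1ccc(-[c:5]2[cH:1][cH:11][cH:8][cH:7][cH:3]2)cc1.[H][H]`

One class holds both reactions shown: taken from left to right as drawn, either one is a loss of dihydrogen from a cyclohexa-1,4-diene to an arene.

The fluoro member and the 4-cyanophenyl member share one six-membered carbon ring on the left-hand side, and each has a single molecule there. In that ring C1-C5 and C7-C8 are drawn as double bonds, and C11 and C3 are the two saturated carbons between them, C11 bearing H11 and C3 bearing H3. The right-hand side of each member holds two molecules: the arene built on that ring, and dihydrogen. The new bond on the right-hand side is H11-H3. The bonds H11-C11 and C3-H3 are lost. Within the ring, C11-C1, C11-C8, C5-C3 and C3-C7 gain double-bond character, while C1-C5 and C7-C8, drawn double on the left-hand side, become ring bonds of the arene. The one group that is changed is the substituent on C5: a fluorine atom in the fluoro member, a 4-cyanophenyl ring in the 4-cyanophenyl member. It stands on C5 on both sides. C5 is bonded directly to C3, one of the two carbons that lose a hydrogen, and is separated from the other, C11, by C1. Within the 4-cyanophenyl ring, the cyano group stands opposite the point of attachment to C5.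

One definition serves both members: right-hand side less left-hand side, taken between the separate, relaxed molecules of the two sides; the reaction energies compared are electronic ones, for the gas phase; two reaction energies within 1.0 kcal/mol of each other are too close to call; otherwise the more negative one is named as the lower; the four numbers rest on the structures optimised at B3LYP-D3(BJ)/def2-SVP.

At M06-2X/def2-TZVP the reaction energy of the fluoro member is 1.1 kcal/mol and that of the 4-cyanophenyl member -0.5 kcal/mol; the two differ by 1.6 kcal/mol, with the 4-cyanophenyl member the lower.

The fluoro member's reaction energy at ωB97M-V/def2-TZVP amounts to 2.4 kcal/mol, the 4-cyanophenyl member's to 0.8 kcal/mol: a difference of 1.6 kcal/mol, and the 4-cyanophenyl member lies lower.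

Run the 4-cyanophenyl member's reaction forwards and the fluoro member's backwards, on paper: the energy of that exchange is the 4-cyanophenyl member's reaction energy less the fluoro member's.

The fluoro member's reaction energy shifts by +1.3 kcal/mol between M06-2X/def2-TZVP and ωB97M-V/def2-TZVP; the 4-cyanophenyl member's shifts by +1.3 kcal/mol; the difference is -1.6 kcal/mol both times: unchanged to the tenth.

For this class the count runs over 107 pairs, which draw on 71 reactions: signs aside, the median is 1.5 kcal/mol for a reaction energy's shift and 0.1 kcal/mol for a difference's change, and 0.2 kcal/mol bounds the change in eight pairs out of ten; a lower member is named at M06-2X/def2-TZVP in 45 pairs; at ωB97M-V/def2-TZVP that member stays lower in 43, gives way in none, and the call is too close in 2; this pair was itself counted for the class.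

For a pair of the class that was not counted, carry the difference at M06-2X/def2-TZVP over unchanged; eight times out of ten the difference at ωB97M-V/def2-TZVP lies within 0.2 kcal/mol of that; the ranking is kept in 43 of 45 ranked pairs; one reaction energy alone shifts by 1.5 kcal/mol in the median, at least double the 0.1 kcal/mol of a difference; what is measured is the change of level, not the error of either level.

In this pair the difference is the same to the tenth at both settings, within the rule's 0.2 kcal/mol; the ranking is the same both times: the 4-cyanophenyl member lies lower at M06-2X/def2-TZVP and at ωB97M-V/def2-TZVP.

How often such an estimate holds was counted on some computed cases of the class; for further cases it may hold less often.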